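`C/[N:8]=[C:5](/C)[C:7](=[O:6])[NH:2]O`

The bonds to be made and broken, N2-N8 and N2-C7, are read from the labelled reaction `C/[N:8]=[C:5](/C)[C:7](=[O:6])[NH:2]O>>C[N:8]([C:5](C)=[C:7]=[O:6])[NH:2]O`. In this step, as in every member of its class, a nitrogen-nitrogen bond forms, a carbon-nitrogen bond breaks, a carbon-carbon single bond becomes a double bond and a carbon-nitrogen double bond becomes a single bond; the members are steps that start from one molecule, all from a public data set and recomputed here. For the class it counts which bonds change and which of them share an atom, nothing else in the molecule; no member has more than 9 non-hydrogen atoms. The reactant is one open-chain molecule with two nitrogen atoms. N8 carries a methyl group and is joined by a double bond to C5. C5 carries a second methyl group and is bound to the carbonyl carbon C7, which holds O6 by a double bond. C7 also bears N2, and N2 carries one hydrogen and a hydroxyl group. The end around C7 is a hydroxamic acid, and the end around N8 is an imine. In the step, N2-C7 breaks and N2-N8 forms, while C5-N8 drops to a single bond and C7-C5 rises to a double bond. At the saddle point four of the five labelled atoms form a ring, and the other labelled atom lies outside it. The product, an isomer of the reactant, is a ketene: C7 bears C5 and O6, each through a double bond, and C5 bears a methyl group and N8. N8 now bears its methyl group, C5 and N2. B3LYP-D3(BJ)/def2-SVP, gas phase, for energies, geometries and harmonic frequencies alike; in this class one molecule passes through the saddle point, and both barriers count from the minimum at the reactant end of the path. Vibrations keep half a quantum each even at absolute zero: the zero-point energy; its change on the way to the saddle point goes into the barrier. This step has an electronic barrier of 72.7 kcal/mol; with zero-point energy it stands at 71.8 kcal/mol: a correction of -0.9 kcal/mol. In the 56 steps counted for this class the median correction is -2.1 kcal/mol, four in five from -2.8 kcal/mol to -1.5 kcal/mol; this step's correction lies over that range. With only the electronic barrier of a further step in hand: take off 2.1 kcal/mol, keep 0.7 kcal/mol as margin; at least four of five counted steps lay inside. What the median correction gives here, 70.6 kcal/mol, misses the computed 71.8 kcal/mol by 1.2 kcal/mol: outside the margin.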